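`C[c:5]1[nH][c:8](O)[cH:9][c:4]1N`

One bond has to be made here, and it is C8-C5. In `C[c:5]1[nH][c:8](O)[cH:9][c:4]1N` these two carbons are the ring atoms on either side of the ring nitrogen of a five-membered ring: C5 bears the methyl group, C8 the hydroxyl group. Joining them across the ring gives `C[C:5]12N[C:8]1(O)[CH:9]=[C:4]2N`, in which the nitrogen, C5 and C8 make up a three-membered ring, while C5, C8, C9 and C4 make up a four-membered one. The remaining carbon-carbon bonds have to be redrawn as well. C8-C9 drops to a single bond. C4-C9 rises to a double bond. C5-C4 drops to a single bond. No bond is broken outright.

What has to be known before any height is believed? The level that produced the geometries comes into it: the saddle point and the minima on both sides were optimised at B3LYP-D3(BJ)/def2-SVP, and every other level here is a single point on those structures. The convention has to be fixed too: energies are given in electronic energy at B3LYP-D3(BJ)/def2-SVP in the gas phase, unless something else is named, and a barrier is counted from the minimum at the reactant end of the path.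

How does the barrier of this step differ when the dispersion term is left out? On that point, at B3LYP-D3(BJ)/def2-SVP, in electronic energy, the D3(BJ) dispersion term moves the barrier, counted from the minimum at the reactant end of the path, by 0.1 kcal/mol, which counts as about the same.

And what does a change of both method and basis set do to the same saddle point? According to the single points, in electronic energy in the gas phase, the change from B3LYP-D3(BJ)/def2-SVP to ωB97M-V/def2-TZVP//B3LYP-D3(BJ)/def2-SVP lowers the barrier, counted from the minimum at the reactant end of the path, by 2.3 kcal/mol.

With the shifts in hand, how high is the barrier itself at each of the three levels? For the closure of C8-C5, keeping the structures of the saddle point and of the minima on both sides as B3LYP-D3(BJ)/def2-SVP gave them, the barrier in electronic energy above the minimum at the reactant end of the path in the gas phase is 83.3 kcal/mol at B3LYP-D3(BJ)/def2-SVP, 83.4 kcal/mol at B3LYP/def2-SVP and 80.9 kcal/mol at ωB97M-V/def2-TZVP.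

One question is left: where does the bicyclic product stand relative to the pyrrole it came from? At the geometry's own level the calculation finds a reaction energy in electronic energy between the minima at the two ends of the path at B3LYP-D3(BJ)/def2-SVP in the gas phase that comes to 68.5 kcal/mol. Leaving out the dispersion term, one obtains a reaction energy in electronic energy between the minima at the two ends of the path at B3LYP/def2-SVP//B3LYP-D3(BJ)/def2-SVP in the gas phase that comes to 68.2 kcal/mol. The third level yields a reaction energy in electronic energy between the minima at the two ends of the path at ωB97M-V/def2-TZVP//B3LYP-D3(BJ)/def2-SVP in the gas phase that comes to 62.5 kcal/mol.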